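`Clc1ccc([C:2]#[N+:7][S-:9])cc1.CC(C)(C)[C:3]#[CH:1]`

C2 of `Clc1ccc([C:2]#[N+:7][S-:9])cc1` carries a benzene ring with a chlorine atom para to the point of attachment, and C3 of `CC(C)(C)[C:3]#[CH:1]` carries a tert-butyl group, whose central carbon bears three methyl groups and no hydrogen. C1, the neighbour of C3, carries a single hydrogen, and the triple bond of `[CH:1]#[C:3]C(C)(C)C` therefore stands at the end of its carbon chain. In `[S-:9][N+:7]#[C:2]c1ccc(Cl)cc1`, C2 is joined by a triple bond to N7, and N7 is joined by a single bond to S9. As drawn, N7 has a formal positive charge and S9 a formal negative charge. The reacting atoms of this molecule thus form a chain of three, with C2 and S9 at its ends, while the other molecule offers the two carbons C3 and C1. Neither the chlorine atom nor any carbon of the benzene ring is among the labelled atoms.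

The whole change is `Clc1ccc([C:2]#[N+:7][S-:9])cc1.CC(C)(C)[C:3]#[CH:1]>>CC(C)(C)[c:3]1[s:9][n:7][c:2](-c2ccc(Cl)cc2)[cH:1]1`. In this step C2-C1 forms and S9-C3 forms, so each end of the chain is tied to one carbon of the triple bond of the partner. The triple bonds C2-N7 and C1-C3 both go down in order and end as bonds of the new ring. The product `CC(C)(C)[c:3]1[cH:1][c:2](-c2ccc(Cl)cc2)[n:7][s:9]1` holds a five-membered isothiazole ring of one sulfur, one nitrogen and three carbons, and the formal charges of the drawn reactant are gone. Around this ring the atoms run C3, S9, N7, C2, C1 and back to C3. The tert-butyl group stays on C3, now next to sulfur, and the chlorine-bearing benzene ring stays on C2, now next to nitrogen. C1 keeps its hydrogen and stands between these two substituted carbons.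

41 reactions that we have computed ourselves make up a card of this reaction's class: each, as drawn, a 1,3-dipolar cycloaddition of a nitrile sulfide to an alkyne, each with a path that joins its two ends; all of them are computed here along the path that bonds the substituted carbon of the alkyne to the sulfur end of the dipole, and pair a nitrile sulfide with a terminal alkyne; of this reaction the same holds, and the card was counted without it. Energies are electronic energies at ωB97M-V/def2-TZVP//B3LYP-D3(BJ)/def2-SVP in the gas phase; a barrier counts from the separated molecules. From 5.6 kcal/mol to 11.5 kcal/mol run the middle eight tenths of the card's barriers; their median, 8.4 kcal/mol, is what the card estimates for this reaction. With each member left out in turn, the median of the others misses its barrier by 1.9 kcal/mol on the mean and comes within two kcal/mol for 44% of them. This reaction's barrier from the calculation itself is 11.2 kcal/mol. This barrier lies inside the span in which eight of ten of the card's barriers lie. At 2.8 kcal/mol too low, the estimate's miss is larger than the card's mean error of 1.9 kcal/mol. At the saddle point, C2-C1 measures 2.16 Å to 2.36 Å in eight of ten of the card's reactions; the estimate, their median, is 2.24 Å, the calculated length 2.25 Å, 0.01 Å apart; S9-C3 measures 2.71 Å to 3.32 Å in eight of ten of the card's reactions; the estimate, their median, is 2.85 Å, the calculated length 2.93 Å, 0.08 Å apart. Of the two forming bonds, estimate and calculation have the same one as the longer: S9-C3. As judged by how far its bonds have changed, the saddle point is early.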